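The two partners show at once which groups flank the reacting atoms. The diene `C=C/C=C/C#N` carries a cyano group on one terminus. In the labelled form `N#C/[CH:9]=[CH:2]/[CH:3]=[CH2:1]` that terminus is C9, and it is joined through C2 and C3 to C1, the unsubstituted methylene end. The aldehyde `O=CC1CC1`, labelled `C1CC1[CH:5]=[O:7]`, has a cyclopropyl group on the carbonyl carbon C5, whose double bond goes to O7.

Either terminus of the diene can take either end of the carbonyl, and two pairings arise. In the ortho pairing, C9-C5 and C1-O7 form, as in `N#C/[CH:9]=[CH:2]/[CH:3]=[CH2:1].C1CC1[CH:5]=[O:7]>>N#C[C@@H:9]1[CH:2]=[CH:3][CH2:1][O:7][C@@H:5]1C1CC1`, and the cyano-bearing carbon comes to stand next to the carbon with the cyclopropyl group. In the meta pairing, C1-C5 and C9-O7 form, as in `N#C/[CH:9]=[CH:2]/[CH:3]=[CH2:1].C1CC1[CH:5]=[O:7]>>N#C[C@@H:9]1[CH:2]=[CH:3][CH2:1][C@H:5](C2CC2)[O:7]1`, and the oxygen comes to stand on the cyano-bearing carbon. On every path C5-O7 drops to a single bond, C9-C2 drops to a single bond, C3-C1 drops to a single bond, and C2-C3 rises to a double bond. The reacting atoms form a ring of six atoms at the transition state. Each pairing comes in an endo and an exo form, which makes four paths. The endo ortho path leads to `N#C[C@@H]1C=CCO[C@@H]1C1CC1`, the endo meta path to `N#C[C@@H]1C=CC[C@H](C2CC2)O1`, the exo meta path to `N#C[C@H]1C=CC[C@H](C2CC2)O1` and the exo ortho path to `N#C[C@@H]1C=CCO[C@H]1C1CC1`.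

The forecaster reasoned that the cyano group would polarise the diene. It thought that negative charge in the transition state would be best accommodated at C9. The unsubstituted terminus C1 was expected to be the site most ready to accept the oxygen lone pair. The forecaster argued that the meta pairing would send the oxygen to the less suitable carbon and would bond C5 to a terminus unable to pass charge to the cyano group. The forecaster expected that both meta paths would lie above both ortho paths. The forecaster judged that the cyclopropyl group would be a real burden when tucked under the diene. It reasoned that the carbonyl would offer little stabilisation of an endo arrangement. The forecaster expected that the barriers would rise in the order exo ortho, then endo ortho, then exo meta, then endo meta.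

Energies are given in electronic energy at ωB97M-V/def2-TZVP//B3LYP-D3(BJ)/def2-SVP in the gas phase, unless something else is named, and a barrier is counted from the separated molecules. The blind forecast that the barriers would rise in the order the exo ortho path, the endo ortho path, the exo meta path and the endo meta path does not hold: in rising order of the barrier in electronic energy above the separated molecules at ωB97M-V/def2-TZVP//B3LYP-D3(BJ)/def2-SVP in the gas phase: the endo ortho path, 27.5 kcal/mol, and the exo ortho path, 28.2 kcal/mol, about the same; the endo meta path, 31.1 kcal/mol; the exo meta path, 32.2 kcal/mol.

By bond order is meant the Wiberg bond order in the IAO basis, by charge the IAO charge, at B3LYP-D3(BJ)/def2-SVP. In the calculation, the transition state is central in all four paths. Each path has its own pair of new bonds to follow. The endo ortho path joins C9 to C5 and C1 to O7: C9-C5 has made 41% of its change in bond order at the transition state of the endo ortho path, and C1-O7 has made 48% of its change in bond order. The endo meta path joins C1 to C5 and C9 to O7: C1-C5 has made 52% of its change in bond order at the transition state of the endo meta path, and C9-O7 has made 36% of its change in bond order. The exo meta path makes those same two bonds: C1-C5 has made 51% of its change in bond order at the transition state of the exo meta path, and C9-O7 has made 37% of its change in bond order. The exo ortho path returns to the pairing of C9 with C5 and C1 with O7: C9-C5 has made 37% of its change in bond order at the transition state of the exo ortho path, and C1-O7 has made 49% of its change in bond order.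

The two ortho paths can now be set side by side. The barrier in electronic energy above the separated molecules at ωB97M-V/def2-TZVP//B3LYP-D3(BJ)/def2-SVP in the gas phase of the exo ortho path and that of the endo ortho path lie 0.7 kcal/mol apart, which counts as about the same. The endo ortho path and the exo ortho path lie too close to name a winner. Across the two pairings, the barrier in electronic energy above the separated molecules at ωB97M-V/def2-TZVP//B3LYP-D3(BJ)/def2-SVP in the gas phase of the endo ortho path lies 3.6 kcal/mol below that of the endo meta path. With the exo meta path, the barrier in electronic energy above the separated molecules at ωB97M-V/def2-TZVP//B3LYP-D3(BJ)/def2-SVP in the gas phase of the endo ortho path lies 4.7 kcal/mol below that of the exo meta path.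

The atom to compare across the four transition states is the carbonyl oxygen: in rising order of the charge on O7 at the transition state: the endo meta path, -0.44 e, and the exo meta path, -0.44 e, about the same; the endo ortho path, -0.41 e; the exo ortho path, -0.38 e. Does the charge on O7 at the transition state go along with the barrier here?

Among the four paths, in every pair that differs in both, the lower barrier in electronic energy above the separated molecules at ωB97M-V/def2-TZVP//B3LYP-D3(BJ)/def2-SVP in the gas phase goes with the less negative charge on O7 at the transition state; in one further pair the barrier differs though that charge does not.

Now the reaction energies. The calculation gives a reaction energy of -21.5 kcal/mol in electronic energy between the separate, relaxed molecules of the two sides at ωB97M-V/def2-TZVP//B3LYP-D3(BJ)/def2-SVP in the gas phase on the endo ortho path. Next comes a reaction energy of -19.6 kcal/mol in electronic energy between the separate, relaxed molecules of the two sides at ωB97M-V/def2-TZVP//B3LYP-D3(BJ)/def2-SVP in the gas phase on the endo meta path. Then comes a reaction energy of -20.5 kcal/mol in electronic energy between the separate, relaxed molecules of the two sides at ωB97M-V/def2-TZVP//B3LYP-D3(BJ)/def2-SVP in the gas phase on the exo meta path. Beside these stands a reaction energy of -22.3 kcal/mol in electronic energy between the separate, relaxed molecules of the two sides at ωB97M-V/def2-TZVP//B3LYP-D3(BJ)/def2-SVP in the gas phase on the exo ortho path. Does the reaction energy go along with the barrier here?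

Among the four paths, in every pair that differs in both, the lower barrier in electronic energy above the separated molecules at ωB97M-V/def2-TZVP//B3LYP-D3(BJ)/def2-SVP in the gas phase goes with the lower reaction energy between the separate, relaxed molecules of the two sides; in two further pairs the barrier differs though the reaction energy does not.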